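A: Begin with what the forecaster could see. It had the two drawn structures, the list of bonds that change, the method and the medium. It had no energy, no geometry and no bond order from the calculation.

B: Then let us read the structures ourselves. What is the reactant?

A: The reactant is `C=C(/C=C\C)C1CCCC1`, and with labels it is `C1CCC([C:7](=[CH2:6])/[CH:3]=[CH:2]\[CH3:9])C1`. C7 bears a cyclopentyl group and the methylene carbon C6. The chain runs on from C7 through C3 and C2 to the methyl carbon C9, which bears H9.

B: And the product?

A: The product is `[CH2:9]=[CH:2]/[CH:3]=[C:7](\[CH3:6])C1CCCC1`. The former H9 now stands on C6, which has turned into a methyl group, and C9 has turned into a terminal methylene.

B: Go through the bonds one at a time.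

A: H9-C9 breaks. H9-C6 forms. C9-C2 rises to a double bond, and C3-C7 rises to a double bond. C2-C3 drops to a single bond, and C7-C6 drops to a single bond.

B: How did the forecaster get from there to a barrier?

A: The forecaster pictured a hydrogen handed across the diene in a cyclic arrangement, shared between its two carbons. It reasoned that no charges or radicals would develop. The forecaster thought that the cost would come from bending the chain into that arrangement and from a partial loss of pi bonding. It reasoned that the cyclopentyl group on C7 is remote from the moving hydrogen, so it expected only a slight shift of the barrier from it.

B: And the place of the transition state?

A: The forecaster judged the alkene substitution on the two sides to nearly cancel. It expected a nearly thermoneutral shift to have its transition state at the midpoint. Both partial bonds to H9 were expected to be long and alike. The forecaster reasoned that C6 is an unsubstituted methylene and C9 a methyl, so the forming bond should be marginally the longer one.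

B: Now the calculation, geometry before energy. Where does H9 start and finish?

A: The path begins with an H9-C9 distance of 1.10 Å at the reactant end of the path and closes with an H9-C6 distance of 1.10 Å at the product end of the path.

B: And at the saddle point, on the forming side?

A: The optimised structure has an H9-C6 distance of 1.44 Å at the transition state. On that distance, the forecast of 1.48 Å for H9-C6 is 0.04 Å longer than the calculated value and counts as a hit.

B: The breaking side?

A: There the structure shows an H9-C9 distance of 1.43 Å. The forecast of 1.42 Å for H9-C9 is 0.01 Å shorter than the calculated value and counts as a hit.

B: Lengths are one gauge. What do the bond orders say, and how are they defined?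

A: A definition comes in here: by bond order is meant the Wiberg bond order in the IAO basis, by charge the IAO charge, at B3LYP-D3(BJ)/def2-SVP. The bonds to the hydrogen are H9-C6 with a bond order of 0.46 at the transition state and H9-C9 with a bond order of 0.47.

B: And the carbon chain?

A: Along the chain one finds C9-C2 with a bond order of 1.38, C2-C3 with a bond order of 1.47 and C3-C7 with a bond order of 1.42. The remaining link is C7-C6 with a bond order of 1.36.

B: How far along is each bond to H9?

A: As a share of the way, H9-C6 has covered 48% of the way to its product bond order, and H9-C9 has covered 51% of the way to its product bond order. The computed measure is a synchronicity of 0.97 at the transition state.

B: Then where does the transition state lie?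

A: The blind forecast that the transition state would be central holds: this is a central transition state.

B: Does H9 take on charge while it moves?

A: The analysis assigns a charge of 0.14 e on H9 at the reactant end of the path and a charge of 0.15 e on H9 at the transition state.

B: That leaves the energy. On what footing is it quoted?

A: The convention is this: unless something else is named, an energy here is an electronic energy at ωB97M-V/def2-TZVP on geometries from B3LYP-D3(BJ)/def2-SVP in the gas phase, and a barrier is counted from the reactant at its lowest located minimum.

B: How high is the climb?

A: For this hydrogen shift the calculation finds a barrier of 37.7 kcal/mol in electronic energy above the reactant at its lowest located minimum at ωB97M-V/def2-TZVP//B3LYP-D3(BJ)/def2-SVP in the gas phase.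

B: And against that number?

A: The blind forecast of 34.0 kcal/mol for the barrier in electronic energy above the reactant at its lowest located minimum at ωB97M-V/def2-TZVP//B3LYP-D3(BJ)/def2-SVP in the gas phase lies 3.7 kcal/mol under the calculated value.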